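Start from the groups in `C[Si](C)(C)O[C:1]1=[CH:8][CH2:2][N:4]=[N:3][C@H:5]1C>>C[Si](C)(C)O/[C:1](=[CH:5]/C)[CH:8]=[CH2:2].[N:3]#[N:4]`: C5 carries a methyl group and one hydrogen, and its ring neighbour C1 carries the trimethylsilyloxy group. As drawn, from left to right, this step is a retro-Diels-Alder loss of dinitrogen from a 3,6-dihydropyridazine to a diene. The reactant is a six-membered ring of C1, C8, C2, N4, N3 and C5. It holds one carbon-carbon double bond, C1-C8, and one nitrogen-nitrogen double bond, N4-N3. C8 bears one hydrogen, and C2 is a methylene carbon between C8 and N4. C5-N3 breaks and C2-N4 breaks, which opens the ring at both carbon-nitrogen links. N4-N3 rises to a triple bond, and N3 and N4 leave as dinitrogen. C1-C8 drops to a single bond. C5-C1 rises to a double bond, and C8-C2 rises to a double bond. The open-chain diene now has C5 as a double-bonded carbon bearing the methyl group and one hydrogen, and C2 as a methylene end. The two barriers told here count from the reactant at its lowest located minimum; in this class one molecule passes through the saddle point; all at B3LYP-D3(BJ)/def2-SVP in the gas phase, the geometries and harmonic frequencies too. Vibrations keep half a quantum each even at absolute zero: the zero-point energy; its change on the way to the saddle point goes into the barrier. In electronic energy the barrier is 14.6 kcal/mol, with zero-point energy 13.0 kcal/mol: this step's correction comes to -1.6 kcal/mol. Among 337 steps of this class the correction runs from -2.0 kcal/mol to -1.6 kcal/mol in four cases of five, with -1.8 kcal/mol as its median; the step told here lies at the upper end of that range. With only the electronic barrier of a further step in hand: take off 1.8 kcal/mol, keep 0.2 kcal/mol as margin; at least four of five counted steps lay inside. Checked on this step itself: 12.8 kcal/mol from the rule, 13.0 kcal/mol from the calculation, a distance of 0.2 kcal/mol, inside the margin.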